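In `C=C/C=C/[c:2]1o[cH:7][cH:4][cH:3]1` a butadienyl chain sits on C2 of the five-membered furan ring, next to the ring oxygen, and C7, on the other side of that oxygen, carries a hydrogen. In `FC(F)C[CH:9]=[O:6]` the aldehyde carbon C9 carries a difluoroethyl group and a hydrogen, and O6 is its oxygen. The step as drawn is `C=C/C=C/[c:2]1o[cH:7][cH:4][cH:3]1.FC(F)C[CH:9]=[O:6]>>C=C/C=C/[C@@:2]12O[C@@H:7]([CH:4]=[CH:3]1)[O:6][C@@H:9]2CC(F)F`. Two bonds form, C2-C9 and C7-O6. In the drawn product C9-O6 drops to a single bond, C2-C3 drops to a single bond as well, C4-C7 likewise drops to a single bond, and C3-C4 rises to a double bond.

As drawn, from left to right, this step is a hetero-Diels-Alder reaction of a diene with a heterodienophile.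

At the saddle point the reacting atoms form a ring of six atoms, and the transition state is exo. That saddle point and the minima on both sides were optimised at B3LYP-D3(BJ)/def2-SVP, and each other level in this discussion is a single point on those geometries. How high does the barrier stand at the geometry's own level? What does another basis set give on the same structures, and what do other functionals give?

The level is B3LYP-D3(BJ)/def2-SVP in the gas phase, the energies are given in electronic energy and a barrier is counted from the separated molecules, unless something else is named. The starting value is a barrier of 25.4 kcal/mol in electronic energy above the separated molecules at B3LYP-D3(BJ)/def2-SVP in the gas phase. The step also carries a reaction energy of 9.3 kcal/mol in electronic energy between the separate, relaxed molecules of the two sides at B3LYP-D3(BJ)/def2-SVP in the gas phase.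

Keeping one functional and changing the basis set, the calculation arrives at a barrier of 28.5 kcal/mol in electronic energy above the separated molecules at B3LYP-D3(BJ)/def2-TZVP//B3LYP-D3(BJ)/def2-SVP in the gas phase. The two sides of the step now stand at a reaction energy of 13.6 kcal/mol in electronic energy between the separate, relaxed molecules of the two sides at B3LYP-D3(BJ)/def2-TZVP//B3LYP-D3(BJ)/def2-SVP in the gas phase. Measured against the geometry's own level, from B3LYP-D3(BJ)/def2-SVP to B3LYP-D3(BJ)/def2-TZVP//B3LYP-D3(BJ)/def2-SVP the barrier, counted from the separated molecules, rises by 3.1 kcal/mol; both barriers are in electronic energy in the gas phase.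

A second functional enters with two basis sets. The first of these yields a barrier of 22.6 kcal/mol in electronic energy above the separated molecules at M06-2X/6-31G(d)//B3LYP-D3(BJ)/def2-SVP in the gas phase. Its companion value is a reaction energy of 0.7 kcal/mol in electronic energy between the separate, relaxed molecules of the two sides at M06-2X/6-31G(d)//B3LYP-D3(BJ)/def2-SVP in the gas phase. As for the shift, from B3LYP-D3(BJ)/def2-SVP to M06-2X/6-31G(d)//B3LYP-D3(BJ)/def2-SVP the barrier, counted from the separated molecules, falls by 2.8 kcal/mol; both barriers are in electronic energy in the gas phase.

The second basis set yields a barrier of 25.8 kcal/mol in electronic energy above the separated molecules at M06-2X/def2-TZVP//B3LYP-D3(BJ)/def2-SVP in the gas phase. Beside it stands a reaction energy of 5.1 kcal/mol in electronic energy between the separate, relaxed molecules of the two sides at M06-2X/def2-TZVP//B3LYP-D3(BJ)/def2-SVP in the gas phase. Here, from B3LYP-D3(BJ)/def2-SVP to M06-2X/def2-TZVP//B3LYP-D3(BJ)/def2-SVP the barrier, counted from the separated molecules, moves by 0.4 kcal/mol: the two values count as about the same; both barriers are in electronic energy in the gas phase.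

A third functional remains, and with it the calculation reaches a barrier of 27.9 kcal/mol in electronic energy above the separated molecules at ωB97X-D/def2-TZVP//B3LYP-D3(BJ)/def2-SVP in the gas phase. The same single point carries a reaction energy of 7.1 kcal/mol in electronic energy between the separate, relaxed molecules of the two sides at ωB97X-D/def2-TZVP//B3LYP-D3(BJ)/def2-SVP in the gas phase. For this last level, from B3LYP-D3(BJ)/def2-SVP to ωB97X-D/def2-TZVP//B3LYP-D3(BJ)/def2-SVP the barrier, counted from the separated molecules, rises by 2.5 kcal/mol; both barriers are in electronic energy in the gas phase.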